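`C/[CH:9]=[CH:3]/[CH:7]=[CH:8]/Cl.c1coc([CH:6]=[O:1])n1`

Which bonds have to be made here? C9-C6 and C8-O1 form in `C/[CH:9]=[CH:3]/[CH:7]=[CH:8]/Cl.c1coc([CH:6]=[O:1])n1>>C[C@H:9]1[CH:3]=[CH:7][C@@H:8](Cl)[O:1][C@@H:6]1c1ncco1`. Look at the atoms: C9 carries the methyl group, C8 carries the chlorine, C6 is the aldehyde carbon and O1 is its oxygen. What happens to the drawn double bonds? C6-O1 drops to a single bond, C9-C3 drops to a single bond and C7-C8 drops to a single bond, and C3-C7 rises to a double bond. Walk round the product's ring and you pass C9, C3, C7, C8, O1 and C6: six atoms. As drawn, from left to right, this step is a hetero-Diels-Alder reaction of a diene with a heterodienophile.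

The saddle point and the minima on both sides were optimised at B3LYP-D3(BJ)/def2-SVP. At the saddle point the reacting atoms form a ring of six atoms, and the shape is exo. Every other level you meet here is a single point on those geometries. So what are your questions? How high is the barrier at each level? How far does the number differ from level to level?

Unless something else is named, barriers are counted from the separated molecules and given in electronic energy, in the gas phase, at B3LYP-D3(BJ)/def2-SVP. For the step as drawn, the calculation arrives at a barrier of 18.1 kcal/mol in electronic energy above the separated molecules at B3LYP-D3(BJ)/def2-SVP in the gas phase. Now the single points. The one you take up next brings a barrier of 27.8 kcal/mol in electronic energy above the separated molecules at B3LYP/def2-SVP//B3LYP-D3(BJ)/def2-SVP in the gas phase. Then comes a barrier of 22.2 kcal/mol in electronic energy above the separated molecules at B3LYP-D3(BJ)/def2-TZVP//B3LYP-D3(BJ)/def2-SVP in the gas phase. Next stands a barrier of 19.1 kcal/mol in electronic energy above the separated molecules at PBE0-D3(BJ)/def2-TZVP//B3LYP-D3(BJ)/def2-SVP in the gas phase. You then read a barrier of 22.9 kcal/mol in electronic energy above the separated molecules at ωB97M-V/def2-TZVP//B3LYP-D3(BJ)/def2-SVP in the gas phase. And the remaining one? It is a barrier of 25.6 kcal/mol in electronic energy above the separated molecules at ωB97X-D/def2-TZVP//B3LYP-D3(BJ)/def2-SVP in the gas phase.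

Where do the two ends of the step lie? The optimised minima give a reaction energy of -29.3 kcal/mol in electronic energy between the separate, relaxed molecules of the two sides at B3LYP-D3(BJ)/def2-SVP in the gas phase. The single points start with a reaction energy of -20.9 kcal/mol in electronic energy between the separate, relaxed molecules of the two sides at B3LYP/def2-SVP//B3LYP-D3(BJ)/def2-SVP in the gas phase. Then you have a reaction energy of -22.3 kcal/mol in electronic energy between the separate, relaxed molecules of the two sides at B3LYP-D3(BJ)/def2-TZVP//B3LYP-D3(BJ)/def2-SVP in the gas phase. Next comes a reaction energy of -31.5 kcal/mol in electronic energy between the separate, relaxed molecules of the two sides at PBE0-D3(BJ)/def2-TZVP//B3LYP-D3(BJ)/def2-SVP in the gas phase. After that stands a reaction energy of -31.8 kcal/mol in electronic energy between the separate, relaxed molecules of the two sides at ωB97M-V/def2-TZVP//B3LYP-D3(BJ)/def2-SVP in the gas phase. The series closes with a reaction energy of -28.5 kcal/mol in electronic energy between the separate, relaxed molecules of the two sides at ωB97X-D/def2-TZVP//B3LYP-D3(BJ)/def2-SVP in the gas phase.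

Now set each barrier beside the one at the geometry's own level, in the same order. Take the opening pair: from B3LYP-D3(BJ)/def2-SVP to B3LYP/def2-SVP//B3LYP-D3(BJ)/def2-SVP the barrier, counted from the separated molecules, rises by 9.7 kcal/mol; both barriers are in electronic energy in the gas phase. For the next pair, from B3LYP-D3(BJ)/def2-SVP to B3LYP-D3(BJ)/def2-TZVP//B3LYP-D3(BJ)/def2-SVP the barrier, counted from the separated molecules, rises by 4.1 kcal/mol; both barriers are in electronic energy in the gas phase. Then, from B3LYP-D3(BJ)/def2-SVP to PBE0-D3(BJ)/def2-TZVP//B3LYP-D3(BJ)/def2-SVP the barrier, counted from the separated molecules, moves by 1.0 kcal/mol: the two values count as about the same; both barriers are in electronic energy in the gas phase. Turning to the next pair, from B3LYP-D3(BJ)/def2-SVP to ωB97M-V/def2-TZVP//B3LYP-D3(BJ)/def2-SVP the barrier, counted from the separated molecules, rises by 4.8 kcal/mol; both barriers are in electronic energy in the gas phase. And for the closing pair, from B3LYP-D3(BJ)/def2-SVP to ωB97X-D/def2-TZVP//B3LYP-D3(BJ)/def2-SVP the barrier, counted from the separated molecules, rises by 7.5 kcal/mol; both barriers are in electronic energy in the gas phase.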